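The forecaster could see the drawn structures, the list of bonds that change, and the conditions of the calculation; it could see no energy, no length and no bond order. The reactant `C=[C:8](C[NH:9][CH:3]=O)[O:1]N` carries a formyl group on N9 and an amino-substituted oxygen, O1, on the vinylic carbon C8, with one methylene group between N9 and C8. The products are `C=[C:8]1C[NH:9]1`, a three-membered ring with an exocyclic double bond, and `N[O:1][CH:3]=O`. N9-C8 forms and C3-O1 forms, whereas C8-O1 breaks and N9-C3 breaks. The formyl carbon is thus passed from nitrogen to oxygen while the nitrogen closes the small ring.

The forecaster reasoned that the nitrogen would be a poor nucleophile because its lone pair is shared with the formyl group. It reasoned that C8 should be a poor electrophile, and that the departing oxygen would find only limited stabilisation. The forecaster judged that the small ring of the product and the change from amide to formate ester would make the step cost energy. From that it expected a transition state lying late, close to the products. The forecaster concluded that such a rearrangement should meet a high barrier. For the geometry it expected the C8-O1 bond to be long already at the saddle point. It expected N9-C8 to be still stretched, and it guessed that this forming bond would be the longer of the two because the closure should approach the trigonal carbon obliquely.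

The geometry comes before the energies. At the saddle point the reacting atoms form a ring of four atoms: C8, O1, C3 and N9. In the reactant minimum the optimised structure has C8-O1 measuring 1.37 Å at the reactant end of the path, and the stretch then leads to C8-O1 measuring 1.93 Å at the transition state. On this breaking bond, the forecast of 1.95 Å for C8-O1 is 0.02 Å longer than the calculated value and counts as a hit. The closing bond of the small ring appears with N9-C8 measuring 1.67 Å, to be set beside N9-C8 measuring 1.39 Å at the product end of the path. The blind forecast of 2.05 Å for N9-C8 at the transition state is 0.38 Å longer than the calculated value. The guess that N9-C8 would be longer than C8-O1 at the saddle point does not hold: it is the shorter of the two. The two bonds of the formyl transfer complete the ring, with C3-O1 measuring 1.86 Å and N9-C3 measuring 1.49 Å.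

How far has each bond come? A convention is needed here: bond orders are Wiberg bond orders in the IAO basis and charges are IAO charges, at B3LYP-D3(BJ)/def2-SVP. On the ring-closing side, N9-C8 stands at 58% of its change in bond order at the transition state, and C8-O1 stands at 64% of its change in bond order. On the side of the formyl transfer, C3-O1 stands at 37% of its change in bond order, and N9-C3 stands at 30% of its change in bond order. Across the pairs, at the transition state, N9-C8 is further along than C3-O1, and at the transition state, N9-C3 is less advanced than C8-O1. The calculation also finds that on average the four forming and breaking bonds stand at 47% of their change in bond order at the transition state. Regarding the place of the saddle point on the path, the blind forecast that the transition state would be late does not hold: the saddle point is central.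

There remains the cost. For what follows, energies are given in electronic energy at ωB97M-V/def2-TZVP//B3LYP-D3(BJ)/def2-SVP in the gas phase, unless something else is named, and a barrier is counted from the minimum at the reactant end of the path. Between the ends of the path lies a reaction energy of 36.9 kcal/mol in electronic energy between the minima at the two ends of the path at ωB97M-V/def2-TZVP//B3LYP-D3(BJ)/def2-SVP in the gas phase. The climb to the four-membered array comes out as a barrier of 93.8 kcal/mol in electronic energy above the minimum at the reactant end of the path at ωB97M-V/def2-TZVP//B3LYP-D3(BJ)/def2-SVP in the gas phase. As to that height, the blind forecast of 48.0 kcal/mol for the barrier in electronic energy above the minimum at the reactant end of the path at ωB97M-V/def2-TZVP//B3LYP-D3(BJ)/def2-SVP in the gas phase lies 45.8 kcal/mol under the calculated value.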